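`Br[c:3]1o[cH:7][cH:5][cH:4]1.C=C[CH:6]=[O:8]`

Two bonds have to be made here: C7-C6 forms between a furan carbon and the aldehyde carbon, and C3-O8 forms between the bromine-bearing furan carbon and the aldehyde oxygen. No bond is broken outright. Inside the furan, C7-C5 drops to a single bond and C4-C3 drops to a single bond, while C5-C4 rises to a double bond. On the aldehyde side, C6-O8 drops to a single bond.

The starting materials are `Brc1ccco1` and `C=CC=O`, and the product is the bridged bicycle `C=C[C@@H]1O[C@@]2(Br)C=C[C@@H]1O2`. With its labels the whole step reads `Br[c:3]1o[cH:7][cH:5][cH:4]1.C=C[CH:6]=[O:8]>>C=C[C@H:6]1[C@H:7]2O[C@:3](Br)([CH:4]=[CH:5]2)[O:8]1`. Note what reacts in the aldehyde: the carbonyl group takes part, and the vinyl group is carried along untouched on C6. Bromine stays on C3, which ends up bonded to two oxygen atoms.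

At the saddle point the reacting atoms C3, C4, C5, C7, C6 and O8 form a ring of six, and the arrangement is exo. The saddle point and the minima on both sides were optimised at B3LYP-D3(BJ)/def2-SVP; every other level is a single point on those structures.

As a bench chemist I want to know two things. How high is the barrier for this step? And how far does that number depend on the level named beside it?

A convention comes before any number: energies are given in electronic energy at B3LYP-D3(BJ)/def2-SVP in the gas phase, unless something else is named, and a barrier is counted from the separated molecules.

For the climb to the saddle point, the barrier in electronic energy above the separated molecules in the gas phase, always with the saddle point and the minima on both sides as optimised at B3LYP-D3(BJ)/def2-SVP, comes to 26.0 kcal/mol at B3LYP-D3(BJ)/def2-SVP, 24.4 kcal/mol at M06-2X/6-31G(d) and 21.9 kcal/mol at PBE0-D3(BJ)/def2-SVP.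

Next, what remains once the product has relaxed. The geometry's own level gives a reaction energy of 8.2 kcal/mol in electronic energy between the separate, relaxed molecules of the two sides at B3LYP-D3(BJ)/def2-SVP in the gas phase. A single point with the second method returns a reaction energy of 0.1 kcal/mol in electronic energy between the separate, relaxed molecules of the two sides at M06-2X/6-31G(d)//B3LYP-D3(BJ)/def2-SVP in the gas phase. The third comes out with a reaction energy of 0.3 kcal/mol in electronic energy between the separate, relaxed molecules of the two sides at PBE0-D3(BJ)/def2-SVP//B3LYP-D3(BJ)/def2-SVP in the gas phase.

Now the barriers set against the geometry's own level, in the same order. For the second method, in electronic energy in the gas phase, the change from B3LYP-D3(BJ)/def2-SVP to M06-2X/6-31G(d)//B3LYP-D3(BJ)/def2-SVP lowers the barrier, counted from the separated molecules, by 1.5 kcal/mol. For the third, in electronic energy in the gas phase, the change from B3LYP-D3(BJ)/def2-SVP to PBE0-D3(BJ)/def2-SVP//B3LYP-D3(BJ)/def2-SVP lowers the barrier, counted from the separated molecules, by 4.1 kcal/mol.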